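Which groups stand on the reacting atoms? The reaction as drawn answers that: `O=C(C(F)(F)F)[C:5]1=[CH:4][C@H:1]2O[C@@H:3]1[CH:2]=[CH:6]2>>O=C(C(F)(F)F)[c:5]1[cH:4][cH:1]o[cH:3]1.[CH:6]#[CH:2]`. A trifluoroacetyl group stands on C5, joined through its ketone carbon. C5 carries a double bond to C4, and C4 bears one hydrogen. C1 and C3 each bear one hydrogen and each are bonded to the bridging oxygen. C2 and C6 bear one hydrogen each and share the second double bond of the molecule.

What is the skeleton? Six carbons form a six-membered ring, and the oxygen spans two opposite corners of it, so the molecule is a bicycle with two five-membered rings that share the oxygen bridge. C1 and C3 are the bridgeheads. One five-membered ring runs through C4 and C5, and the other runs through C2 and C6.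

Which bonds must change? Two bonds break and none forms. C1-C6 breaks and C3-C2 breaks, and these are the two single bonds that tie the unsubstituted alkene to the bridgeheads. C2-C6 rises to a triple bond as those two carbons leave. In the ring that stays, C4-C5 drops to a single bond, C1-C4 rises to a double bond and C5-C3 rises to a double bond.

What comes out? One molecule gives two. The ring that stays is the furan `O=C([c:5]1[cH:4][cH:1]o[cH:3]1)C(F)(F)F`, with the oxygen between C1 and C3 and the trifluoroacetyl group still on C5. The other fragment is acetylene, `C#C`. Read from right to left, the drawing is the addition of acetylene across C1 and C3 of the furan.

How high is the pass between the bicycle and these two fragments?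

Each number in a solvent rests on single points at the gas-phase geometries, in electronic energy at B3LYP-D3(BJ)/def2-SVP, and is set against the gas phase; the barrier is counted from the minimum at the reactant end of the path; up to 0.5 kcal/mol counts as about the same. The calculation gives this fragmentation a barrier of 36.0 kcal/mol in the gas phase. For acetonitrile, the conductor-like model leaves the barrier unchanged to the tenth of a kcal/mol; SMD raises it by 1.2 kcal/mol: the first counts as about the same as in the gas phase. For toluene, the conductor-like model leaves the barrier unchanged to the tenth of a kcal/mol; SMD raises it by 1.4 kcal/mol: the first counts as about the same as in the gas phase. In the conductor-like model the barrier comes out about the same in acetonitrile and in toluene: 0.0 kcal/mol apart.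

By charge is meant the IAO charge. The labelled atoms are the bridgeheads C1 and C3, the ring carbons C4 and C5, and the alkene carbons C2 and C6; at them C1-C6 and C3-C2 break, and C1-C4, C5-C3, C2-C6 and C4-C5 change their bond order. At the transition state the labelled atoms bear 0.15 e more charge, signs aside, than at the reactant end of the path. In every 100 steps computed alike whose labelled atoms bear over 0.10 e more charge, signs aside, at the transition state, acetonitrile in the conductor-like model lowers the barrier in 64, raises it in 16 and leaves it about the same in 20: this step belongs to the 20 with about the same barrier; in SMD acetonitrile raises this step's barrier.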